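`[N-:1]=[N+:8]=[O:9].CCC(=O)[C:5](C)=[CH2:4]`

The ring in which the bonds change has five atoms: N1, N8, O9, C5 and C4. The reaction as drawn is `[N-:1]=[N+:8]=[O:9].CCC(=O)[C:5](C)=[CH2:4]>>CCC(=O)[C@:5]1(C)[O:9][N:8]=[N:1][CH2:4]1`. As drawn, from left to right, this step is a 1,3-dipolar cycloaddition of nitrous oxide to an alkene. The three-atom partner `[N-:1]=[N+:8]=[O:9]` brings N1, N8 and O9. The alkene `[CH2:4]=[C:5](C)C(=O)CC` brings C4, a methylene end, and C5, which carries a methyl group and a carbonyl group. Two bonds form, O9-C5 and N1-C4. In the drawn product O9-N8 drops to a single bond, and C5-C4 drops to a single bond as well. The transition state is s-cis: the non-reacting carbonyl group on C5 has its oxygen on the same side of its bond to C5 as the double bond C5-C4.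

How high is that saddle point? A sceptic asks at once what such a number stands on. From which starting point is the climb counted? With which level of theory? In which medium? None of this can be read off the drawing, and each question has to be taken in turn.

A convention comes first: unless the sentence names something else, read every energy as electronic energy at ωB97M-V/def2-TZVP on geometries from B3LYP-D3(BJ)/def2-SVP in the gas phase and every barrier as measured from the separated molecules. The calculation finds for this saddle point a barrier of 28.4 kcal/mol above the separated molecules, in electronic energy at ωB97M-V/def2-TZVP//B3LYP-D3(BJ)/def2-SVP in the gas phase.

Are the separated molecules the only place to start counting? The two partners also form a complex, and that minimum is a starting point of its own. Counted from there, the step has a barrier of 31.1 kcal/mol above the complex of the two partners, in electronic energy at ωB97M-V/def2-TZVP//B3LYP-D3(BJ)/def2-SVP in the gas phase. How far apart do the two zeros lie at the level that produced the geometries? Counted from the complex of the two partners the barrier in electronic energy at B3LYP-D3(BJ)/def2-SVP in the gas phase is 4.0 kcal/mol higher than counted from the separated molecules. One caution: in a basis of this size each partner borrows the other's basis functions once the two are close, which lowers the complex and the transition state by a few kcal/mol against the separated molecules (basis-set superposition).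

Now return to the separated molecules, hold the structures fixed and ask what the level of theory alone does. Set side by side, keeping the structures of the saddle point and of the minima on both sides as B3LYP-D3(BJ)/def2-SVP gave them, the barrier in electronic energy above the separated molecules in the gas phase is 22.4 kcal/mol at B3LYP-D3(BJ)/def2-SVP, 22.5 kcal/mol at PBE0-D3(BJ)/def2-SVP, 27.5 kcal/mol at ωB97X-D/6-311+G(d,p), 30.8 kcal/mol at ωB97X-D/def2-TZVP and 28.4 kcal/mol at ωB97M-V/def2-TZVP. Each change needs its own check against the starting level. Going from B3LYP-D3(BJ)/def2-SVP to PBE0-D3(BJ)/def2-SVP//B3LYP-D3(BJ)/def2-SVP, in electronic energy in the gas phase, moves the barrier, counted from the separated molecules, by 0.1 kcal/mol: the two values count as about the same. Does a change of functional and basis set at one stroke move the number? Going from B3LYP-D3(BJ)/def2-SVP to ωB97X-D/6-311+G(d,p)//B3LYP-D3(BJ)/def2-SVP, in electronic energy in the gas phase, raises the barrier, counted from the separated molecules, by 5.1 kcal/mol. And with a different basis set under that same functional? Going from B3LYP-D3(BJ)/def2-SVP to ωB97X-D/def2-TZVP//B3LYP-D3(BJ)/def2-SVP, in electronic energy in the gas phase, raises the barrier, counted from the separated molecules, by 8.4 kcal/mol.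

One question remains on the barrier: what does a surrounding continuum do to it? Two solvents were tried, each with two continuum models. In one solvent, at B3LYP-D3(BJ)/def2-SVP, in electronic energy, a conductor-like polarizable continuum model of toluene in place of the gas phase moves the barrier, counted from the separated molecules, by 0.2 kcal/mol: the two values count as about the same, and at B3LYP-D3(BJ)/def2-SVP, in electronic energy, the SMD (solvation model based on density) continuum model of toluene in place of the gas phase moves the barrier, counted from the separated molecules, by 0.6 kcal/mol: the two values count as about the same. In the other, at B3LYP-D3(BJ)/def2-SVP, in electronic energy, a conductor-like polarizable continuum model of acetonitrile in place of the gas phase moves the barrier, counted from the separated molecules, by 0.4 kcal/mol: the two values count as about the same, and at B3LYP-D3(BJ)/def2-SVP, in electronic energy, the SMD (solvation model based on density) continuum model of acetonitrile in place of the gas phase lowers the barrier, counted from the separated molecules, by 1.3 kcal/mol.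

Where does the step lead? The five-membered ring of `CCC(=O)[C@@]1(C)CN=NO1` closes, and its energy against the start is the last thing to ask about. The path shows a -2.6 kcal/mol reaction energy between the minima at the two ends of the path, in electronic energy at B3LYP-D3(BJ)/def2-SVP in the gas phase. The step has a -9.0 kcal/mol reaction energy between the minima at the two ends of the path, in electronic energy at ωB97M-V/def2-TZVP//B3LYP-D3(BJ)/def2-SVP in the gas phase.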